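Start with the groups that sit on and next to the reacting atoms, as the drawing has them: `C[C:9](=[CH2:7])[CH:1]=[O:6].C1C[CH:2]=[CH:5]O1>>C[C:9]1=[CH:1][O:6][C@H:5]2OCC[C@H:2]2[CH2:7]1`. As drawn, from left to right, this step is a hetero-Diels-Alder reaction of a heterodiene with an alkene.

The heterodiene is `[CH2:7]=[C:9](C)[CH:1]=[O:6]`, methacrolein, and its reacting chain runs C7, C9, C1, O6. C7 is the methylene end, carrying two hydrogens and nothing else. C9 carries the methyl group, the one carbon substituent on the chain. C1 is the aldehyde carbon, with its one hydrogen, and O6 is the carbonyl oxygen, which carries no substituent.

The alkene is `[CH:2]1=[CH:5]OCC1`, dihydrofuran, a five-membered ring with one oxygen in it. Its double bond joins C2 and C5, and each of these two carbons carries one hydrogen. C5 is bonded directly to the ring oxygen. C2 is bonded to a ring methylene group, and a second methylene group links that one to the ring oxygen. One alkene end therefore has an oxygen next to it, and the other has a carbon.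

Two bonds form in this step. C7-C2 forms between the methylene end of the heterodiene and the alkene carbon next to the ring methylene. O6-C5 forms between the carbonyl oxygen and the alkene carbon that bears the ring oxygen. No bond breaks outright, and four bonds change order as drawn. C7-C9 drops to a single bond, C9-C1 rises to a double bond, C1-O6 drops to a single bond, and C2-C5 drops to a single bond.

The product is `C[C:9]1=[CH:1][O:6][C@H:5]2OCC[C@H:2]2[CH2:7]1`. It has a new ring holding C7, C9, C1, O6, C5 and C2, fused to the five-membered ring that came from dihydrofuran. C5 now carries two oxygens, O6 and the ring oxygen, and that carbon is an acetal centre. The methyl group stays on C9, which now sits in the new double bond to C1. C1 keeps its hydrogen and is bonded to O6, giving an enol ether. C7 is a ring methylene between C9 and C2. Both C2 and C5 are stereocentres in the product, each with one hydrogen, and the drawing fixes their configuration. At the saddle point the reacting atoms form a ring of six atoms, and the shape is endo.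

At B3LYP-D3(BJ)/def2-SVP in the gas phase: electronic energies, counted from the complex of the two partners; a bond's progress is the share made of its change in Wiberg bond order between the path's two ends. The barrier comes to 17.8 kcal/mol, the reaction energy to -29.4 kcal/mol. At the saddle point C7-C2 measures 1.99 Å (bond order 0.50) and O6-C5 measures 2.40 Å (bond order 0.17). There the two forming bonds have come 34% of their way on the mean; in its class, 165 steps computed alike, the median is 35% and eight of ten lie between 28% and 42%: this step lies inside that span. Up to a reaction energy of -29.0 kcal/mol, their median, these steps make up the more downhill half, with saddle points at a median of 30%; the other half at 39%: in this class the bonds have come less far at the saddle points of the more downhill steps; this step is of the more downhill half. Beside two other classes computed alike, from the most downhill on, each with its median reaction energy and the median of how far the bonds have come at its saddle points: a 1,3-dipolar cycloaddition of a nitrile oxide to an alkyne, 118 steps: -76.2 kcal/mol, 18%; this step's class, 165 steps: -29.0 kcal/mol, 35%; a Nazarov cyclisation, 34 steps: -2.8 kcal/mol, 45%. Of every 100 steps of this step's class 63 have the bond in C7-C2's place further along at the saddle point, 0 the one in O6-C5's place, and in 37 the two are level or no call can be made; in this step C7-C2 is the further along.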